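Exam question: for `C[N:1]=[N+:2]=[N-:5].CC[N:3]=[C:8]=[S:7]>>CC/[N:3]=[c:8]1/[n:1](C)[n:2][n:5][s:7]1`, how high is the barrier, and how far does that number differ from level to level?

A methyl group sits on N1 and an ethyl group on N3, while N5 and S7 are terminal atoms that carry no group. C8 stands between N3 and S7, and N2 stands between N1 and N5, with a formal positive charge on N2 and a formal negative charge on N5. Two bonds form, N1-C8 and N5-S7, and C8-S7 and N1-N2 each drop to a single bond. The product has a five-membered ring of N1, N2, N5, S7 and C8, with N3 outside the ring on C8.

As drawn, from left to right, this step is a 1,3-dipolar cycloaddition of an organic azide to an isothiocyanate. This way round at the carbon-sulfur double bond is one of several ways in which these two partners could add: at either double bond of the isothiocyanate group, and either way round at each; calculation alone does not settle which way such partners take in an experiment.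

The saddle point and the minima on both sides were optimised at B3LYP-D3(BJ)/def2-SVP, and every other level below is a single point on those geometries. At the saddle point, five of the six labelled atoms form a ring, and N3-C8, a bond that changes only in its computed order, lies outside it.

How high is that saddle point, and where does the product lie? Unless something else is named, an energy here is an electronic energy at B3LYP-D3(BJ)/def2-SVP in the gas phase and a barrier is counted from the separated molecules. The calculation finds a barrier that comes to 16.3 kcal/mol above the separated molecules, in electronic energy at B3LYP-D3(BJ)/def2-SVP in the gas phase. The step comes with a -15.9 kcal/mol reaction energy between the separate, relaxed molecules of the two sides, in electronic energy at B3LYP-D3(BJ)/def2-SVP in the gas phase.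

What happens when the basis set is changed? On those geometries, B3LYP-D3(BJ)/6-31G(d) yields a barrier that comes to 16.5 kcal/mol above the separated molecules, in electronic energy at B3LYP-D3(BJ)/6-31G(d)//B3LYP-D3(BJ)/def2-SVP in the gas phase. Beside it stands a -17.7 kcal/mol reaction energy between the separate, relaxed molecules of the two sides, in electronic energy at B3LYP-D3(BJ)/6-31G(d)//B3LYP-D3(BJ)/def2-SVP in the gas phase. In electronic energy in the gas phase, the change from B3LYP-D3(BJ)/def2-SVP to B3LYP-D3(BJ)/6-31G(d)//B3LYP-D3(BJ)/def2-SVP moves the barrier, counted from the separated molecules, by 0.2 kcal/mol: the two values count as about the same.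

Now the two levels named plain B3LYP, taking def2-SVP as the basis set and then 6-31G(d). Here the step has a barrier that comes to 22.4 kcal/mol above the separated molecules, in electronic energy at B3LYP/def2-SVP//B3LYP-D3(BJ)/def2-SVP in the gas phase, along with a -9.1 kcal/mol reaction energy between the separate, relaxed molecules of the two sides, in electronic energy at B3LYP/def2-SVP//B3LYP-D3(BJ)/def2-SVP in the gas phase. In electronic energy in the gas phase, the change from B3LYP-D3(BJ)/def2-SVP to B3LYP/def2-SVP//B3LYP-D3(BJ)/def2-SVP raises the barrier, counted from the separated molecules, by 6.1 kcal/mol. On those geometries, the second of these levels yields a barrier that comes to 22.6 kcal/mol above the separated molecules, in electronic energy at B3LYP/6-31G(d)//B3LYP-D3(BJ)/def2-SVP in the gas phase, along with a -10.9 kcal/mol reaction energy between the separate, relaxed molecules of the two sides, in electronic energy at B3LYP/6-31G(d)//B3LYP-D3(BJ)/def2-SVP in the gas phase. In electronic energy in the gas phase, the change from B3LYP-D3(BJ)/def2-SVP to B3LYP/6-31G(d)//B3LYP-D3(BJ)/def2-SVP raises the barrier, counted from the separated molecules, by 6.3 kcal/mol.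

Which numbers belong to the next functional, on the same basis set? On those same geometries the step has a barrier that comes to 15.5 kcal/mol above the separated molecules, in electronic energy at PBE0-D3(BJ)/def2-SVP//B3LYP-D3(BJ)/def2-SVP in the gas phase, and it comes with a -21.9 kcal/mol reaction energy between the separate, relaxed molecules of the two sides, in electronic energy at PBE0-D3(BJ)/def2-SVP//B3LYP-D3(BJ)/def2-SVP in the gas phase. In electronic energy in the gas phase, the change from B3LYP-D3(BJ)/def2-SVP to PBE0-D3(BJ)/def2-SVP//B3LYP-D3(BJ)/def2-SVP moves the barrier, counted from the separated molecules, by 0.8 kcal/mol: the two values count as about the same.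

What remains is the level that differs in both functional and basis set. On those geometries the calculation has a barrier that comes to 23.6 kcal/mol above the separated molecules, in electronic energy at ωB97X-D/def2-TZVP//B3LYP-D3(BJ)/def2-SVP in the gas phase, along with a -16.6 kcal/mol reaction energy between the separate, relaxed molecules of the two sides, in electronic energy at ωB97X-D/def2-TZVP//B3LYP-D3(BJ)/def2-SVP in the gas phase. In electronic energy in the gas phase, the change from B3LYP-D3(BJ)/def2-SVP to ωB97X-D/def2-TZVP//B3LYP-D3(BJ)/def2-SVP raises the barrier, counted from the separated molecules, by 7.3 kcal/mol.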